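The forecaster thought of the sulfur straight away. Here is the pair it looked at, with the outcome drawn on the right: `CC(C)CC[S:2]C.C#C[CH2:9][Br:6]>>C#C[CH2:9][S@@+:2](C)CCC(C)C.[Br-:6]`. The step drawn here, read from left to right, is a bimolecular alkylation of a sulfide by an alkyl halide to a sulfonium salt. Partner A is `C[S:2]CCC(C)C`, which bears S2, and partner B is `C#C[CH2:9][Br:6]`, which bears Br6 and C9.

Read the drawing with me. S2 carries a methyl group and a branched five-carbon chain, so it has two bonds to carbon on the left. C9 is a methylene carbon standing between the alkyne and Br6. On the right, S2 has three bonds to carbon and a positive formal charge, and Br6 stands alone as an anion. So S2-C9 forms and C9-Br6 breaks, both in the same step.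

What would you say from that alone? The forecaster reasoned that the sulfur should be a fair nucleophile. It argued that the branch in the chain should stand too remote to hinder the attack. The forecaster thought that the alkyne beside C9 should ease the stretched carbon-bromine bond. It assumed that bromide would be a good leaving group. The forecaster reasoned that neutral molecules would give ions here, and that a polar continuum should help to pay for that charge. The forecaster concluded that these points would settle a figure for the barrier.

And the saddle point? The forecaster pictured a balanced structure, with the carbon-bromine bond stretched and the forming sulfur-carbon bond still long. It concluded that the transition state should be central.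

Now to the calculation, starting with the frontier orbitals of the separate partners. The gap from the HOMO of partner A to the LUMO of partner B at B3LYP-D3(BJ)/ma-def2-SVP (with p functions on hydrogen), 4.7 eV, is smaller than the gap from the HOMO of partner B to the LUMO of partner A at B3LYP-D3(BJ)/ma-def2-SVP (with p functions on hydrogen), 8.1 eV.

How high is the climb? Barriers are counted from the separated molecules; unless something else is named they are given in electronic energy, in a conductor-like polarizable continuum model of acetonitrile, at ωB97M-V/def2-TZVP//B3LYP-D3(BJ)/ma-def2-SVP (with p functions on hydrogen); the geometries were optimised in that medium too. The barrier in electronic energy above the separated molecules in a conductor-like polarizable continuum model of acetonitrile, always with the saddle point and the minima on both sides as optimised at B3LYP-D3(BJ)/ma-def2-SVP (with p functions on hydrogen), comes to 7.3 kcal/mol at B3LYP-D3(BJ)/ma-def2-SVP (with p functions on hydrogen), 7.5 kcal/mol at B3LYP-D3(BJ)/def2-TZVP, 15.9 kcal/mol at M06-2X/def2-TZVP, 16.2 kcal/mol at ωB97X-D/def2-TZVP and 16.3 kcal/mol at ωB97M-V/def2-TZVP. The blind forecast of 22.0 kcal/mol for the barrier in electronic energy above the separated molecules at ωB97M-V/def2-TZVP//B3LYP-D3(BJ)/ma-def2-SVP (with p functions on hydrogen) in a conductor-like polarizable continuum model of acetonitrile lies 5.7 kcal/mol over the calculated value. The step as a whole carries a reaction energy of -8.2 kcal/mol in electronic energy between the separate, relaxed molecules of the two sides at ωB97M-V/def2-TZVP//B3LYP-D3(BJ)/ma-def2-SVP (with p functions on hydrogen) in a conductor-like polarizable continuum model of acetonitrile.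

What stands at the top of the climb? The optimised saddle point has a single imaginary frequency of 328i cm-1 and an angle S2-C9-Br6 of 164° at the transition state. The path runs in one stage.

Take the new bond. You can compare S2-C9 measuring 1.85 Å at the product end of the path with S2-C9 measuring 2.58 Å at the transition state. The forecast of 2.45 Å for S2-C9 is 0.13 Å shorter than the calculated value and counts as a hit.

On the other side, place C9-Br6 measuring 2.00 Å at the reactant end of the path next to C9-Br6 measuring 2.56 Å at the transition state. The forecast of 2.45 Å for C9-Br6 is 0.11 Å shorter than the calculated value and counts as a hit.

Next come the electrons. By bond order is meant the Wiberg bond order in the IAO basis, by charge the IAO charge, at B3LYP-D3(BJ)/ma-def2-SVP (with p functions on hydrogen). Where has the charge gone? At the attacking atom, compare S2 with a charge of 0.03 e at the reactant end of the path with S2 with a charge of 0.27 e at the transition state. At the carbon you have C9 with a charge of -0.26 e at the reactant end of the path and C9 with a charge of -0.17 e at the transition state. At the departing atom you have Br6 with a charge of -0.11 e at the reactant end of the path and Br6 with a charge of -0.61 e at the transition state.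

How far have the two bonds come? The saddle point has an S2-C9 bond order of 0.33 and a C9-Br6 bond order of 0.41. S2-C9 has covered 35% of the way to its product bond order, and C9-Br6 has covered 56% of the way to its product bond order. The calculation assigns a synchronicity of 0.76 at the transition state. On average the two forming and breaking bonds stand at 45% of their change in bond order at the transition state. The blind forecast that the transition state would be central holds: the saddle point is central.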